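Which bonds change in this step, and what correction applies to its barrier? Read from the left of `c1cc([N+:9](=[CH2:10])[CH-:6][C:7]2=[C:4]([CH3:2])CCC2)co1>>c1cc([N:9]([CH3:10])/[CH:6]=[C:7]2/CCC[C:4]2=[CH2:2])co1`, the formally cationic nitrogen N9 carries a furyl group, has a double bond to the methylene carbon C10, and is also bonded to the formally anionic carbon C6, which bears one hydrogen. C6 is bonded to C7, a ring carbon of a cyclopentene, and C7 has a double bond to the neighbouring ring carbon C4. C4 bears the methyl carbon C2, and H2 is one of the three hydrogens on C2. As drawn, from left to right, this step is a [1,6] shift of hydrogen from a methyl group, cis to the dipole on the far carbon of the vinyl group, to the methylene end of a vinyl azomethine ylide, giving an N-methyl-1-aminodiene. C2 and C10 are the two ends of the six-atom chain C2, C4, C7, C6, N9, C10. The H2-C2 bond breaks and the H2-C10 bond forms in the same step. C2-C4 rises to a double bond, and C7-C6 rises to a double bond. C4-C7 drops to a single bond, and N9-C10 drops to a single bond. The product `[CH2:2]=[C:4]1CCC/[C:7]1=[CH:6]/[N:9]([CH3:10])c1ccoc1` is neutral: N9 now bears the methyl group C10 along with the furyl group, and C4 bears the exocyclic methylene group C2. Both barriers count from the reactant at its lowest located minimum, at B3LYP-D3(BJ)/def2-SVP in the gas phase, with geometries and harmonic frequencies of that level; in this class one molecule passes through the saddle point. The zero-point energy is the vibrational energy left at absolute zero; the saddle point's share less the starting point's is added to the electronic barrier. On this step a correction of -1.8 kcal/mol links the electronic barrier, 4.9 kcal/mol, to the barrier with zero-point energy, 3.1 kcal/mol. The class is counted over 127 steps: their median correction is -1.6 kcal/mol, and four in five of them fall between -2.1 kcal/mol and -1.2 kcal/mol; the step told here lies inside that range. Expect a further step's barrier with zero-point energy to be its electronic barrier less 1.6 kcal/mol, with a margin of 0.5 kcal/mol, as in at least four of five counted steps of the class. For this step the median correction gives 3.3 kcal/mol, the computed barrier 3.1 kcal/mol: a gap of 0.2 kcal/mol, inside the margin.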